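In the dipole `O=C1CC[N+:3](=[CH2:4])[N-:5]1`, C4 is a methylene end on the cationic ring nitrogen N3, and N5 is the anionic ring nitrogen, bonded to N3 and to the carbonyl carbon. The ring of the dipole has five atoms. This dipole meets two alkenes, `C[CH:7]=[CH2:8]` and `CO[CH:7]=[CH2:8]`, which differ in one group on C7: a methyl group in the one, a methoxy group in the other, attached through its oxygen. C8 is the unsubstituted methylene end in both. The reaction as drawn for the methyl member is `O=C1CC[N+:3](=[CH2:4])[N-:5]1.C[CH:7]=[CH2:8]>>C[C@@H:7]1[CH2:4][N:3]2CCC(=O)[N:5]2[CH2:8]1`. C4-C7 forms and N5-C8 forms, and a new ring closes through N3 and N5. C4-N3 drops to a single bond, and C7-C8 drops to a single bond. The changed group sits directly on an atom that gains a bond, C7, and next to C8, the other atom of the alkene that gains one.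

What does the change from methyl to methoxy do to the barrier? Does the bond at the substituted carbon, C4-C7, look different at the transition state, and does the bond at the unsubstituted end, N5-C8? Where does each reaction end?

Unless something else is named, an energy here is an electronic energy at ωB97M-V/def2-TZVP on geometries from B3LYP-D3(BJ)/def2-SVP in the gas phase and a barrier is counted from the separated molecules. In the calculation, going from the methyl member to the methoxy member raises the barrier in electronic energy above the separated molecules at ωB97M-V/def2-TZVP//B3LYP-D3(BJ)/def2-SVP in the gas phase by 2.8 kcal/mol, from 12.6 kcal/mol to 15.4 kcal/mol.

Now the two transition states. The shape is endo for the methyl member and endo for the methoxy member. The bond orders are of Wiberg's kind, in the IAO basis, at B3LYP-D3(BJ)/def2-SVP. The change itself points to C4-C7, the bond that ends on the carbon carrying the group. Then comes N5-C8, at the unsubstituted end. How far has each bond come in the methyl member, how far in the methoxy member, and how evenly do the two move? The two members are about the same in the mean share of their change in bond order that the two forming bonds have made, the share of its change in bond order that C4-C7 has made, the share of its change in bond order that N5-C8 has made and the synchronicity, all at the transition state. As for the position on the path, the transition state is early in both members.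

Each reaction closes a bicyclic product, `C[C@@H:7]1[CH2:4][N:3]2CCC(=O)[N:5]2[CH2:8]1` for the methyl member and `CO[C@H:7]1[CH2:4][N:3]2CCC(=O)[N:5]2[CH2:8]1` for the methoxy member, with the group still on C7. The calculation sets the two ends of the step side by side: the reaction energy in electronic energy between the separate, relaxed molecules of the two sides at ωB97M-V/def2-TZVP//B3LYP-D3(BJ)/def2-SVP in the gas phase for the methoxy member, -41.8 kcal/mol, is higher than that for the methyl member, -44.5 kcal/mol.

For the barrier, the calculation also offers a second pair of values: the barrier in electronic energy above the separated molecules at B3LYP-D3(BJ)/def2-SVP in the gas phase for the methoxy member, 11.0 kcal/mol, is higher than that for the methyl member, 7.9 kcal/mol.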